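Look at the two reactants as drawn. One is `[CH-:9]=[NH2+:5]`: its carbon C9 carries a formal negative charge and sits next to N5, which carries the formal positive charge and two hydrogens. The other is `C[CH2:7][CH:8](C)[NH2:4]`: here C8 bears a methyl group, the amino nitrogen N4 with its hydrogen H4, and the methylene carbon C7, which has a methyl group of its own. What has to change? C9-H4 forms and C9-C7 forms, while H4-N4 breaks and C7-C8 breaks. The products are `[H]/[N:4]=[CH:8]\C` and `C[CH2:7][CH2:9][NH2:5]`. Count the reacting atoms C9, H4, N4, C8 and C7, and you have the ring of five atoms at the transition state.

What would you expect from the structures alone? The forecaster reasoned that C9 is strongly basic and that the bond from N4 to H4 is polar, so the hydrogen transfer should be the easier part. It expected H4 to sit close to C9 at the saddle point. The forecaster thought the exchange at carbon to be the hard part, since an unactivated alkyl backbone would have to be cut in a ring with poor overlap. C9-C7 should therefore still be long there, and C9-H4 was expected to be further along than C9-C7. The forecaster argued that the high energy of the charged reactant would take something off the barrier, but that cutting a bond between two carbons could not be made cheap.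

The energies are electronic energies at B3LYP-D3/TZVP in the gas phase, each side as the set optimised it, each molecule on its own: the energies and the saddle point come from the RGD1 data set, which assigned the saddle point to this reaction with a trained classifier and reports no path followed from it at a DFT level. Ours are the bond orders (Wiberg, IAO basis) and the IAO charges, at B3LYP-D3(BJ)/def2-SVP on the set's geometries.

How long are the four bonds? The optimised saddle point shows C9-H4 at 1.14 Å and C9-C7 at 2.43 Å and H4-N4 at 1.65 Å and C7-C8 at 1.93 Å at the transition state. For the hydrogen contact, the forecast of 1.35 Å for C9-H4 is 0.21 Å longer than the calculated value. The forecast of 2.25 Å for C9-C7 is 0.18 Å shorter than the calculated value. How far has each new bond come? In terms of bond order, C9-H4 stands at 78% of its change in bond order, and C9-C7 stands at 22% of its change in bond order. Turning to these two as a pair: the blind forecast that C9-H4 would be further along than C9-C7 at the transition state holds: at the transition state, C9-C7 is less advanced than C9-H4. Now the breaking bonds: H4-N4 stands at 80% of its change in bond order at the transition state, and C7-C8 stands at 36% of its change in bond order. Across all four, on average the four forming and breaking bonds stand at 54% of their change in bond order, and the transition state is central.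

How high is the climb? The calculation gives a barrier of 53.4 kcal/mol above the separate reactants. On that height, the blind forecast of 42.0 kcal/mol for the barrier lies 11.4 kcal/mol under the calculated value. Comparing the two sides, you find a reaction energy that comes to -38.5 kcal/mol. For the way back there is a reverse barrier of 91.9 kcal/mol above the separate products.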